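`C[S@:4](=[O:8])[CH2:5][CH2:7]c1cccc(Cl)c1>>C[S:4][OH:8].Clc1cccc([CH:7]=[CH2:5])c1`

`C[S@@:4](=[O:8])[CH2:5][CH2:7]C=O>>C[S:4][OH:8].O=C[CH:7]=[CH2:5]`

The two reactions shown share their class: either one, taken from left to right as drawn, is a sulfoxide syn elimination.

Same in the 3-chlorophenyl member and the formyl member: the left-hand side is one molecule, a sulfoxide. S4 carries a methyl group, O8 and C5. C5 is a methylene carbon joined to C7, and H7 is one of the two hydrogens on C7. The right-hand side of each member is two molecules. One of them is common to both members: a methyl group on S4, S4 on O8, and O8 on H7. The other is an alkene whose double bond joins C7 and C5, with C5 as its methylene end. The right-hand side has the new H7-O8 bond, and C7-C5 rises to a double bond. H7-C7 and C5-S4 are gone. The sulfur-oxygen bond is double on the left and single on the right. The one group changed is the one on C7. In the 3-chlorophenyl member it is a 3-chlorophenyl group, bonded through a ring carbon, with its chlorine at the meta position of the ring. In the formyl member it is a formyl group, bonded through its carbonyl carbon. On both sides of each reaction, this group sits directly on C7, an atom whose bonds change.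

The same structures, optimised at B3LYP-D3(BJ)/def2-SVP, are used for both kinds of energy, and the harmonic frequencies come from that level; reaction energies are ranked with their signs, the more negative being the lower, and not ranked at 1.0 kcal/mol or less apart; for both members the reaction energy is taken between the separate, relaxed molecules of the two sides, right-hand side less left-hand side; the level B3LYP-D3(BJ)/def2-SVP and the gas phase are common to the four reaction energies; free energy is meant at 298.15 K, with each molecule as an ideal gas at 1 atm; both reactions split one molecule into two; the entropy gained with the new free motion enters only the free energy, with a minus sign.

In electronic energy, 11.0 kcal/mol is computed as the reaction energy of the 3-chlorophenyl member, 11.4 kcal/mol as that of the formyl member: a difference of 0.4 kcal/mol, too close to call.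

The 3-chlorophenyl member has a reaction energy of -4.7 kcal/mol in free energy, the formyl member one of -3.1 kcal/mol; the difference comes to 1.6 kcal/mol, and the lower value belongs to the 3-chlorophenyl member.

Run the formyl member's reaction forwards and the 3-chlorophenyl member's backwards, on paper: the energy of that exchange is the formyl member's reaction energy less the 3-chlorophenyl member's.

The step from electronic energy to free energy changes the reaction energy of the 3-chlorophenyl member by -15.7 kcal/mol and that of the formyl member by -14.5 kcal/mol: the difference goes from +0.4 kcal/mol to +1.6 kcal/mol, a change of 1.2 kcal/mol.

For this class the count runs over 74 pairs, which draw on 69 reactions: a pair's difference changes by a median of 0.8 kcal/mol, against 15.5 kcal/mol for a reaction energy alone, both as sizes; in eight pairs out of ten the change is 1.5 kcal/mol or less; ranking is possible in electronic energy for 47 pairs: in free energy the ranking comes out the same in 40, opposite in none, too close to call in 7; the pairs counted for the class include this pair.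

If a pair is a new one of this class, estimate the difference in free energy by the one in electronic energy; eight times out of ten the two lie within 1.5 kcal/mol; the lower member stays the lower in 40 of 47 pairs that can be ranked; for a single reaction energy the median shift is 15.5 kcal/mol: at least twice a difference's 0.8 kcal/mol; whether the harmonic treatment is right in itself, these counts do not say.

In this pair the difference changes by 1.2 kcal/mol, within the rule's 1.5 kcal/mol; in electronic energy no lower member can be named, while in free energy the 3-chlorophenyl member lies lower.

How often such an estimate holds was counted on some computed cases of the class; for further cases it may hold less often.

On the same geometries the more reliable ωB97M-V/def2-TZVP gives electronic reaction energies of +17.7 kcal/mol for the 3-chlorophenyl member and +17.4 kcal/mol for the formyl member. In free energy that makes +2.9 kcal/mol for the formyl member, which is uphill, not downhill. In free energy that makes +2.0 kcal/mol for the 3-chlorophenyl member, so the sign there depends on the level.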